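I look at the drawing the forecaster looked at: `C[Si:6](C)(C1OCCO1)[CH2:8][C:5]#[N:2]>>C[Si:6](C)(C1OCCO1)[N:2]=[C:5]=[CH2:8]`. The forecaster reasoned that one silicon atom should pass from one end of the chain to the other in a single move. As drawn, from left to right, this step is a 1,3 shift of silicon from carbon to nitrogen in alpha-silyl nitriles.

I read the structures next. On the left, Si6 is bonded to C8. On the right, Si6 is bonded to N2. Si6-C8 breaks. Si6-N2 forms. C8-C5 is single on the left and double on the right. C5-N2 is triple on the left and double on the right. Silicon also carries two methyl groups and a five-membered ring with two oxygens. That much is fixed, and I commit to it.

Now the forecast, step by step. The forecaster pictured silicon with five neighbours at the top of the path. It reasoned that silicon would tolerate that expanded coordination. The forecaster thought the nitrile nitrogen a weak nucleophile. It judged the bridge over Si6, C8, C5 and N2 costly to close. It reasoned that the oxygen-bearing ring on silicon would ease the approach of nitrogen. From these costs it guessed a barrier that could be reached. The forecaster expected product and reactant to lie close in free energy, with the product slightly above. It concluded that the transition state should be central. It expected Si6-C8 to be stretched beyond a normal silicon-carbon bond at that point. It expected Si6-N2 to remain longer than a finished silicon-nitrogen bond there.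

I leave the forecast and open the calculation. I take the breaking bond and start from the left of the drawing. The optimised reactant has an Si6-C8 distance of 1.92 Å at the reactant end of the path. The saddle point has an Si6-C8 distance of 2.40 Å at the transition state. The forecast of 2.30 Å for Si6-C8 came out 0.10 Å too short, which counts as a hit.

Now the forming bond, starting from the right of the drawing. The optimised product has an Si6-N2 distance of 1.77 Å at the product end of the path. The saddle point has an Si6-N2 distance of 2.30 Å at the transition state. The forecast of 2.05 Å for Si6-N2 came out 0.25 Å too short.

Is this structure a genuine saddle point? It carries a single imaginary frequency of 356i cm-1. What moves in that mode? Of the stretching of the two forming and breaking bonds in the imaginary mode, Si6-N2 makes up 59%.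

How far has each bond come? I need a scale for that. Bond orders are Wiberg bond orders in the IAO basis and charges are IAO charges, at B3LYP-D3(BJ)/def2-SVP. The two silicon bonds show an Si6-N2 bond order of 0.20 at the transition state and an Si6-C8 bond order of 0.25. Si6-N2 stands at 23% of its change in bond order, and Si6-C8 stands at 72% of its change in bond order. The two forming and breaking bonds have made 47% of their change in bond order on average. The blind forecast that the transition state would be central holds: the transition state is central. Comparing the two silicon bonds, at the transition state, Si6-C8 is further along than Si6-N2. Along the path the bonds change in one stage.

The carbon chain comes next. It shows a C8-C5 bond order of 1.30 at the transition state and a C5-N2 bond order of 2.36.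

Where does the charge sit? I go atom by atom and keep both ends of each comparison. The path carries Si6 with a charge of 1.14 e at the reactant end of the path and Si6 with a charge of 1.26 e at the transition state. The nitrogen has N2 with a charge of -0.26 e at the reactant end of the path and N2 with a charge of -0.37 e at the transition state. The methylene carbon has C8 with a charge of -0.56 e at the reactant end of the path and C8 with a charge of -0.56 e at the transition state.

Energies remain, and I fix their convention now. Unless the sentence names something else, read every energy as free energy (harmonic, 1 atm) at M06-2X/def2-TZVP on geometries from B3LYP-D3(BJ)/def2-SVP in the gas phase and every barrier as measured from the reactant at its lowest located minimum. The step as a whole carries a 7.6 kcal/mol reaction energy at M06-2X/def2-TZVP//B3LYP-D3(BJ)/def2-SVP in the gas phase, in free energy (harmonic, 1 atm), between the reactant and the product, each at its lowest located minimum. At this level the product lies further above the reactant than the forecaster expected. I turn to the height of the saddle point. One set of structures, the saddle point and the minima on both sides as optimised at B3LYP-D3(BJ)/def2-SVP, gives a barrier in free energy (harmonic, 1 atm) above the reactant at its lowest located minimum in the gas phase of 53.8 kcal/mol at B3LYP-D3(BJ)/def2-SVP, 52.8 kcal/mol at PBE0-D3(BJ)/def2-SVP, 49.9 kcal/mol at PBE0-D3(BJ)/def2-TZVP, 53.6 kcal/mol at ωB97X-D/def2-TZVP and 50.0 kcal/mol at M06-2X/def2-TZVP. The blind forecast of 30.0 kcal/mol for the barrier in free energy (harmonic, 1 atm) above the reactant at its lowest located minimum at M06-2X/def2-TZVP//B3LYP-D3(BJ)/def2-SVP in the gas phase came out 20.0 kcal/mol too low.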